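What sits at the reacting atoms of `COC[C:4]1=[CH:8][CH2:6][S:1][CH:9]=[CH:7]1>>COC/[C:4]([CH:8]=[CH2:6])=[CH:7]/[CH:9]=[S:1]`? C6 is a methylene carbon with two hydrogens, bonded to S1. A methoxymethyl group stands on C4, and C8, C7 and C9 each carry one hydrogen. As drawn, from left to right, this step is a six-electron ring opening of a 2H-thiopyran, in which the bond from sulfur to the saturated ring carbon breaks, to an open-chain thiocarbonyl compound with a cis middle double bond. What do you have on the left? A ring of five carbons and one sulfur, with two carbon-carbon double bonds in it. And on the right? One open chain, with a thiocarbonyl group at one end and a methylene group at the other. Which bonds are gone, and which are new? S1-C6 breaks. S1-C9 rises to a double bond, C6-C8 rises to a double bond, and C4-C7 rises to a double bond. C8-C4 drops to a single bond, and C7-C9 drops to a single bond. For both reaction energies the reactant side's energy is taken off the product side's: a difference between the reactant and the product, each at its lowest located minimum; everything here is at B3LYP-D3(BJ)/def2-SVP in the gas phase, the geometries and harmonic frequencies too; throughout this class one molecule becomes another. This step's reaction energy is 14.4 kcal/mol in electronic energy and 13.5 kcal/mol with zero-point energy: a correction of -0.9 kcal/mol. With the count of molecules unchanged no vibration is won from free motion or lost to it; each vibration holds zero-point energy even at absolute zero, and the correction comes from how stiff the vibrations are on either side. Across all classes, over 14,077 computed steps in which one molecule becomes another (none larger than 26 non-hydrogen atoms), 0.0 kcal/mol is the median correction, and from -0.9 kcal/mol to +1.8 kcal/mol lie four in five; where no class is known, nothing is added to the electronic reaction energy; keep a margin of 1.8 kcal/mol. Set apart as this class, 290 counted steps show a median correction of -1.0 kcal/mol, with -1.2 kcal/mol to -0.8 kcal/mol for four in five; this step's own correction lies inside that range. The class's rule gives a further step's reaction energy with zero-point energy as its electronic reaction energy less 1.0 kcal/mol, give or take 0.2 kcal/mol, that range's farthest reach from its median; a margin here is on the correction alone, not on the reaction energy's own accuracy. Here the rule by the count of molecules leaves 14.4 kcal/mol as it stands, and the calculation gives 13.5 kcal/mol: a gap of 0.9 kcal/mol, inside that rule's margin of 1.8 kcal/mol. With the class's median instead, 14.4 kcal/mol less 1.0 kcal/mol makes 13.4 kcal/mol, 0.1 kcal/mol away from the computed 13.5 kcal/mol, inside the class's margin of 0.2 kcal/mol; of the two the class's rule lands nearer.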